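A: The forecaster saw the structures of the reactants and of the products, along with the bonds that change, the level and the medium. It saw no number of the calculation. The step as it was drawn: `C1CN(CCC1([NH2+:1][C@:9](OC(C)(C)C)(Oc1ccccc1)[O-:3])Cc1ccccc1)S(=O)(c1c2c(cncc2)ccc1)=O.c1c[c:11]([nH:10]cc1)=[O:7]>>N1(S(=O)(c2c3ccncc3ccc2)=O)CCC(Cc2ccccc2)(CC1)[NH:1][C@@:9]([OH:3])(Oc1ccccc1)OC(C)(C)C.c1c[c:11]([OH:7])[n:10]cc1`

B: Read it off for me before anyone reasons about it. What kind of step is this?

A: The change drawn is a proton relay via 2-pyridone that turns a zwitterionic tetrahedral adduct into the neutral form.

B: And atom by atom?

A: In the substrate C9 carries O3, N1, a tert-butoxy group and a phenoxy group. N1 bears a formal positive charge and holds H1, while O3 bears a formal negative charge. In the pyridone H10 sits on N10, and O7 is the carbonyl oxygen on C11. O3-H10 and H1-O7 form. N1-H1 and N10-H10 break.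

B: Those are the drawn facts. What did the forecaster make of them?

A: The forecaster reasoned that separated charges on nearby atoms would put the reactant very high in energy in the gas phase. It reasoned that the naked alkoxide at O3 would stretch N10-H10 in the reactant. An early transition state should follow, and the forecaster expected the barrier to be mostly the cost of moving the protons.

B: How did it get to the two bonds that break?

A: The forecaster judged O3 to be the strongest base present. It thought O7 weakly basic until N10 lost its proton. It expected N10-H10 to be clearly stretched at the saddle point. The forecaster thought N1-H1 should be moderately elongated because the ammonium would be quite acidic and O7 would gain basicity as H10 left.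

B: Over to the calculation. On what footing do its numbers stand?

A: Energies and geometries are those of OrbMol v2, which is a neural network potential. Barriers count from the path's first minimum, as gas-phase electronic energy; in that minimum the molecules lie together as a single complex.

B: How do the two sides compare?

A: The computation returns a reaction energy of -0.1 kcal/mol between the path's two minima, with the products together as one complex. At this level, and measured against that complex, the reactant side is not as high in energy as the forecaster expected.

B: And how high is the saddle point?

A: This step has a barrier of 7.5 kcal/mol. The blind guess of 3.0 kcal/mol for the barrier was 4.5 kcal/mol too low. Only one starting arrangement and conformer of the partners was followed.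

B: Next the bonds that form. Where do O3-H10 and H1-O7 stand?

A: The optimised geometry shows O3-H10 measuring 1.15 Å in the transition structure, against an O3-H10 distance of 1.00 Å at the product end. The partner bond shows an H1-O7 distance of 1.44 Å at the saddle point, against an H1-O7 distance of 1.00 Å at the product end. O3-H10 in the transition structure, 1.15 Å, is shorter than H1-O7, 1.44 Å.

B: How far have the bonds changed in terms of order?

A: Bond orders are Wiberg values, by GFN2-xTB. For the forming pair there is an O3-H10 bond order of 0.51 at the transition state and an H1-O7 bond order of 0.23. For the breaking pair there is an N1-H1 bond order of 0.66 and an N10-H10 bond order of 0.35.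

B: And the bonds from carbon to oxygen?

A: Those two show a C9-O3 bond order of 1.13 and an O7-C11 bond order of 1.36.

B: Now the lengths of the bonds that break. N1-H1, please.

A: Computed, that bond shows an N1-H1 length of 1.05 Å at the reactant end, against an N1-H1 distance of 1.12 Å at the saddle. The guess of 1.18 Å for N1-H1 ended up 0.06 Å too long.

B: And N10-H10?

A: Here the computation finds an N10-H10 length of 1.04 Å at the path's reactant end, against an N10-H10 distance of 1.37 Å in the transition structure. The forecast of 1.35 Å for N10-H10 came out 0.02 Å too short. The potential mimics ωB97M-V with def2-TZVPD. To agree with DFT on similar steps, the energy of the saddle point was lowered by three tenths of a kcal/mol. The electronic energies include no zero-point energy, while a hydrogen moves in this step.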